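`Cl[C:8]([CH:7]=[C:9]=[O:10])=[O:2].CC(C)(C)C[C:1](C)=[O:4]`

In both reactions the same partner comes in: `Cl[C:8]([CH:7]=[C:9]=[O:10])=[O:2]`, a ketene with an acid chloride on C7. Both ketones also bring the same working part: a carbonyl made of carbon C1 and oxygen O4, with a methyl group and a methylene on C1. The ring closes the same way in each case, drawn here for the tert-butyl ketone: `Cl[C:8]([CH:7]=[C:9]=[O:10])=[O:2].CC(C)(C)C[C:1](C)=[O:4]>>CC(C)(C)C[C@@:1]1(C)[O:2][C:8](Cl)=[CH:7][C:9](=[O:10])[O:4]1`.

Reading the drawing as anyone at the bench does, two bonds form. O2 of the acid chloride joins the ketone carbon C1, and the ketone oxygen O4 joins the ketene carbon C9. O2-C8 drops to a single bond, as do C1-O4 and C7-C9, while C8-C7 rises to a double bond. The product is a six-membered ring with chlorine on C8.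

Now the one change. One ketone is `CC(C)(C)C[C:1](C)=[O:4]`, with a tert-butyl group on the methylene. The other is `C[C:1](CC(F)F)=[O:4]`, with a difluoromethyl group on that same methylene. The group sits one carbon away from C1 and touches no atom that gains or loses a bond. Does a swap that far out reach the barrier at all, and in which direction? Does it reach the new bond at C1, or the one at C9?

The barrier comes first. What follows is electronic energy at ωB97M-V/def2-TZVP on geometries from B3LYP-D3(BJ)/def2-SVP in the gas phase wherever nothing else is named, with each barrier counted from the separated molecules. Between the two ketones, going from the difluoromethyl member to the tert-butyl member lowers the barrier in electronic energy above the separated molecules at ωB97M-V/def2-TZVP//B3LYP-D3(BJ)/def2-SVP in the gas phase by 1.7 kcal/mol, from 4.0 kcal/mol to 2.3 kcal/mol.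

Next, the transition states themselves, where by bond order is meant the Wiberg bond order in the IAO basis, by charge the IAO charge, at B3LYP-D3(BJ)/def2-SVP. The methylene that carries the group stands on C1. The bond to look at is O2-C1, with C9-O4 beside it. Starting with the fluorinated ketone, at the transition state of the difluoromethyl member, O2-C1 is less advanced than C9-O4. Turning to the other ketone, at the transition state of the tert-butyl member, O2-C1 is less advanced than C9-O4.

How evenly do the two new bonds grow in each case? The synchronicity at the transition state of the difluoromethyl member, 0.53, is larger than that at the transition state of the tert-butyl member, 0.40. And where on the path do these structures stand? The transition state is early in both members. Progress and charges come next, taken over the reacting atoms: the two members are about the same in the mean share of their change in bond order that the two forming bonds have made, the charge on O2, the charge on C9, the charge on C1 and the charge on O4, all at the transition state.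

Where does the step end, once the ring is shut? The reaction energy in electronic energy between the separate, relaxed molecules of the two sides at ωB97M-V/def2-TZVP//B3LYP-D3(BJ)/def2-SVP in the gas phase for the tert-butyl member, -17.8 kcal/mol, is higher than that for the difluoromethyl member, -19.0 kcal/mol.

The same structures can also be scored with the method that produced them. The barrier in electronic energy above the separated molecules at B3LYP-D3(BJ)/def2-SVP in the gas phase for the tert-butyl member, -1.8 kcal/mol, is lower than that for the difluoromethyl member, -0.6 kcal/mol.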